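Looking at `COC(=O)[C:9]([C:8](C)=[CH2:7])=[CH2:6].c1coc([CH:2]=[O:5])n1>>COC(=O)[C:9]1=[C:8](C)[CH2:7][O:5][C@@H:2](c2ncco2)[CH2:6]1`, the forecaster thought the two molecules would be a weak electronic match. As drawn, from left to right, this step is a hetero-Diels-Alder reaction of a diene with a heterodienophile. Partner A is `[CH2:7]=[C:8](C)[C:9](=[CH2:6])C(=O)OC`, which bears C6, C7, C8 and C9, and partner B is `[O:5]=[CH:2]c1ncco1`, which bears C2 and O5.

Reading the drawing: C6 and C7 are the two methylene ends of partner A, C8 carries the methyl group and C9 carries the ester group. In partner B, C2 is the aldehyde carbon, O5 is its oxygen, and the oxazole ring hangs on C2. C6-C2 and C7-O5 form, and the product holds a ring of six atoms, one of them oxygen. C9-C8 rises to a double bond. C6-C9, C8-C7 and C2-O5 each drop to a single bond.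

Back to the forecast. The forecaster reasoned that the oxazole ring would make the aldehyde more electrophilic and help C2 accept electrons. It reasoned that the ester conjugated at C9 would deactivate the diene. With no acid or metal to activate the carbonyl, the barrier should be hard to pay. The forecaster expected the entropic cost of bringing two molecules together to add to the electronic barrier. The forecaster reasoned that C6-C2 should form well ahead of C7-O5, with C2 as the electrophilic site and C6 as the more polarizable terminus. It expected the oxygen to be only loosely engaged, leaving C7-O5 clearly the longer of the two. The forecaster judged that one advanced bond and a moderate charge transfer would put the transition state roughly midway along the path.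

Now the calculation. This is the exo transition state, and its reacting atoms form a ring of six atoms. The saddle point carries a single imaginary frequency of 521i cm-1, and along the path the bonds change in one stage.

Start with the carbon-carbon bond. The product holds a C6-C2 distance of 1.54 Å at the product end of the path, and the saddle point holds a C6-C2 distance of 2.12 Å at the transition state. The forecast of 2.02 Å for C6-C2 proved 0.10 Å too short, which counts as a hit.

The carbon-oxygen bond comes next. Its product value is a C7-O5 distance of 1.41 Å at the product end of the path, and the saddle point has a C7-O5 distance of 1.98 Å at the transition state. The forecast of 2.50 Å for C7-O5 proved 0.52 Å too long.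

How far have the bonds come? One definition for my later self: by bond order is meant the Wiberg bond order in the IAO basis, by charge the IAO charge, at B3LYP-D3(BJ)/def2-SVP. The bond order of C6-C2 at the transition state, 0.41, and that of C7-O5, 0.39, are about the same. C6-C2 has covered 42% of the way to its product bond order at the transition state, and C7-O5 has covered 40% of the way to its product bond order. The two bonds form more nearly in step than the forecaster guessed in putting C6-C2 well ahead. The two forming bonds have made 41% of their change in bond order on average. The blind forecast that the transition state would be central holds: this is a central transition state.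

The old framework at the saddle point shows a bond order of 1.34 for C9-C8 at the transition state and a bond order of 1.41 for C6-C9. Beside these stand a bond order of 1.42 for C8-C7 and a bond order of 1.43 for C2-O5.

What about electrons moving between the molecules? Partner A has given up 0.23 e of charge at the transition state, and partner B has taken up 0.23 e of charge at the transition state. For the orbitals, the gap from the HOMO of partner B to the LUMO of partner A at B3LYP-D3(BJ)/def2-SVP, 6.1 eV, is larger than the gap from the HOMO of partner A to the LUMO of partner B at B3LYP-D3(BJ)/def2-SVP, 4.4 eV.

Energies last, and one convention covers them: unless something else is named, barriers are counted from the separated molecules and given in free energy (harmonic, 1 M), in the gas phase, at ωB97M-V/def2-TZVP//B3LYP-D3(BJ)/def2-SVP. The 23.8 kcal/mol of electronic energy to distort partner A, the 10.6 kcal/mol of electronic energy to distort partner B and the electronic interaction energy of -17.3 kcal/mol between them add up to the barrier of 17.1 kcal/mol in electronic energy above the separated molecules at B3LYP-D3(BJ)/def2-SVP in the gas phase. The step as a whole comes with a -17.4 kcal/mol reaction energy between the separate, relaxed molecules of the two sides, in free energy (harmonic, 1 M) at ωB97M-V/def2-TZVP//B3LYP-D3(BJ)/def2-SVP in the gas phase. With the saddle point and the minima on both sides kept as optimised at B3LYP-D3(BJ)/def2-SVP, the barrier in free energy (harmonic, 1 M) above the separated molecules in the gas phase comes to 29.6 kcal/mol at B3LYP-D3(BJ)/def2-SVP, 29.1 kcal/mol at B3LYP-D3(BJ)/6-31G(d), 35.5 kcal/mol at ωB97X-D/6-311+G(d,p), 36.9 kcal/mol at ωB97X-D/def2-TZVP and 35.4 kcal/mol at ωB97M-V/def2-TZVP. The blind forecast of 30.0 kcal/mol for the barrier in free energy (harmonic, 1 M) above the separated molecules at ωB97M-V/def2-TZVP//B3LYP-D3(BJ)/def2-SVP in the gas phase proved 5.4 kcal/mol too low.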